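A: Start with the bonds. In `C[N:6]1[C:1](=[O:8])[C@@H:2]([CH3:10])[CH2:9]1` three things happen as drawn: O8-H10 forms, C2-C9 breaks, and C10-H10 breaks. The hydrogen H10 leaves the methyl carbon C10 and ends on the carbonyl oxygen O8, while the four-membered ring opens between C2 and C9.

B: And what is left over is `C[N+:6](=[C:1]([OH:8])[CH:2]=[CH2:10])[CH2-:9]`?

A: Yes. C10-C2 and C1-N6 rise to double bonds, and C1-O8 drops to a single bond. C9 stays attached to N6 as a methylene end carrying the formal negative charge, and N6 carries the formal positive charge.

B: Then the product is drawn with separated charges and the reactant is a closed, neutral ring. How do the reacting atoms sit at the saddle point?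

A: There they form a ring of seven atoms: H10, C10, C2, C9, N6, C1 and O8.

B: At which level was that geometry found?

A: At B3LYP-D3(BJ)/def2-SVP, in the gas phase. The saddle point and the minima on both sides were optimised there. Every other level is a single point on those geometries.

B: Then the open questions are plain. How high is the barrier? How much does the number move when the level changes? What convention do the energies use?

A: Throughout, energies are given in electronic energy at B3LYP-D3(BJ)/def2-SVP in the gas phase, unless something else is named, and a barrier is counted from the minimum at the reactant end of the path. For the climb, the calculation gives a barrier of 86.9 kcal/mol in electronic energy above the minimum at the reactant end of the path at B3LYP-D3(BJ)/def2-SVP in the gas phase.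

B: And the energy of the open product against the ring?

A: The calculation gives a reaction energy of 56.5 kcal/mol in electronic energy between the minima at the two ends of the path at B3LYP-D3(BJ)/def2-SVP in the gas phase.

B: Now keep the functional and the basis set, and take away the dispersion term. What does the barrier do?

A: By the calculation, going from B3LYP-D3(BJ)/def2-SVP to B3LYP/def2-SVP//B3LYP-D3(BJ)/def2-SVP, in electronic energy in the gas phase, moves the barrier, counted from the minimum at the reactant end of the path, by 0.0 kcal/mol, which counts as about the same. For the reaction energy, the same single points yield a reaction energy of 57.0 kcal/mol in electronic energy between the minima at the two ends of the path at B3LYP/def2-SVP//B3LYP-D3(BJ)/def2-SVP in the gas phase.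

B: Then the other functional, with the other basis set. What comes out for the product there?

A: The calculation gives a reaction energy of 57.1 kcal/mol in electronic energy between the minima at the two ends of the path at M06-2X/def2-TZVP//B3LYP-D3(BJ)/def2-SVP in the gas phase.

B: And its barrier against the geometry's own level?

A: By the calculation, going from B3LYP-D3(BJ)/def2-SVP to M06-2X/def2-TZVP//B3LYP-D3(BJ)/def2-SVP, in electronic energy in the gas phase, moves the barrier, counted from the minimum at the reactant end of the path, by 0.6 kcal/mol, which counts as about the same.

B: Put the three barriers side by side for me.

A: In the calculation, with the saddle point and the minima on both sides kept as optimised at B3LYP-D3(BJ)/def2-SVP, the barrier in electronic energy above the minimum at the reactant end of the path in the gas phase comes to 86.9 kcal/mol at B3LYP/def2-SVP, 86.3 kcal/mol at M06-2X/def2-TZVP and 86.9 kcal/mol at B3LYP-D3(BJ)/def2-SVP.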